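How high is the barrier for this ring closure, and how far does that figure change when the same saddle point is evaluated in other surroundings?

Let us begin with the drawing itself: `CO/[CH:4]=[CH:2]/[CH:3]=[CH:9]/COC/[CH:1]=[CH:7]/OC>>CO[C@@H:4]1[CH:2]=[CH:3][C@@H:9]2COC[C@H:1]2[C@@H:7]1OC`. Walk along the chain from the left. C4 carries a methoxy group and is double-bonded to C2; C2 is joined by a single bond to C3; C3 is double-bonded to C9. Those four carbons make up a diene, with the methoxy group on the end carbon C4 and the tether on the other end carbon, C9. The tether is a methylene, an ether oxygen and another methylene, and it runs from C9 to C1. C1 is double-bonded to C7, and C7 carries the other methoxy group. Each of the six carbons C4, C2, C3, C9, C1 and C7 carries one hydrogen as drawn.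

Now read across the arrow. The molecule holds a diene and an alkene in one chain, so the chain closes on itself by joining the diene ends to the alkene carbons. The tether links C9 to C1, and the pairs on the drawing are C9 with C1 and C4 with C7. In the product, C4-C7 is a new bond and C9-C1 is a new bond. The product has a six-membered carbocycle with one double bond, between C2 and C3, fused to a five-membered ring that contains the ether oxygen. The two rings share C9-C1. The methoxy groups stand on neighbouring ring carbons, C4 and C7, and the product has four stereocentres, at C4, C9, C1 and C7. Reactant and product are both neutral, with no formal charge.

No structure was relaxed in a solvent: each number there rests on single points at the gas-phase geometries and is set against the gas phase; energies are electronic, at B3LYP-D3(BJ)/def2-SVP, the barrier counted from the minimum at the reactant end of the path; 0.5 kcal/mol or less counts as about the same. The calculation finds a barrier of 27.1 kcal/mol in the gas phase for this closure. For acetonitrile, the conductor-like model lowers the barrier by 0.3 kcal/mol; SMD lowers it by 0.1 kcal/mol: both count as about the same as in the gas phase. For toluene, the conductor-like model lowers the barrier by 0.1 kcal/mol; SMD raises it by 0.1 kcal/mol: both count as about the same as in the gas phase. Between the two solvents in the conductor-like model the barrier differs by 0.2 kcal/mol, which counts as about the same. By charge is meant the IAO charge. The labelled atoms are C4, C2, C3 and C9 of the diene and C1 and C7 of the alkene: C4-C7 forms, C9-C1 forms, C2-C3 rises to a double bond, C4-C2 drops to a single bond, C3-C9 drops to a single bond and C7-C1 drops to a single bond. Signs aside, the labelled atoms bear 0.11 e less charge at the transition state than at the reactant end of the path. Take 100 steps computed alike whose labelled atoms bear over 0.10 e less charge, signs aside, at the transition state: acetonitrile in the conductor-like model lowers the barrier in 31 of them, leaves it about the same in 35 and raises it in 34; this step is among the 35 with about the same barrier; in SMD acetonitrile leaves this step's barrier about the same.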